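Look at which groups sit on the reacting atoms of this step: `O=[C:9]=[NH:6].C=[CH:1][CH:8]([OH:4])[NH:3]C>>C=[CH:1][C:9](=O)[NH2:6].C[NH:3][CH:8]=[O:4]`. What is called its class here: steps of two public data sets, computed anew, whose bonds form, break and change in order between the same elements and in the same pattern as this one's.

The left side holds two molecules. One is isocyanic acid, `[NH:6]=[C:9]=O`, a chain of three heavy atoms: an oxygen doubly bonded to C9, and C9 doubly bonded to N6, which carries one hydrogen. What does C9 bear, then? Those two heteroatoms and nothing else. The other molecule is a hemiaminal, `C=[CH:1][CH:8]([OH:4])[NH:3]C`, and its centre is C8. Count what C8 carries: the hydroxyl group made of O4 and H4, the methylamino group through N3, one hydrogen, and a vinyl group joined through C1. C1 itself carries one hydrogen and the methylene end of that vinyl group.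

Which bonds must change? Read the two sides against each other. C8-C1 breaks, so the vinyl group leaves C8, and C9-C1 forms, so that group now stands on C9. O4-H4 breaks and N6-H4 forms. C8-O4 rises to a double bond, and C9-N6 drops to a single bond. All of this happens in the same step, and at the saddle point six of the named atoms form a ring: C1, C8, O4, H4, N6 and C9. The bond N3-C8 lies outside that ring.

What comes out? One product is acrylamide, `C=[CH:1][C:9]([NH2:6])=O`, whose C9 bears the vinyl group, the oxygen and an amino group with the former H4 on N6. The other is a formamide, `C[NH:3][CH:8]=[O:4]`, whose C8 bears O4 as its carbonyl oxygen, one hydrogen and N3 with its methyl group.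

The geometries come from B3LYP-D3(BJ)/def2-SVP; the barriers, electronic energies in the gas phase, count from the separated molecules. Between M06-2X/def2-TZVP and ωB97M-V/def2-TZVP this step's barrier moves by +1.2 kcal/mol: from 45.0 kcal/mol to 46.2 kcal/mol. Its class, 130 steps computed alike, has a median of +0.6 kcal/mol for that change, with eight of ten from -0.6 kcal/mol to +1.4 kcal/mol: this step lies inside that span. What to allow for on a next step of this class computed alike: 1.2 kcal/mol around the barrier at M06-2X/def2-TZVP with the class's median added, as in eight of ten or more of these steps. On this step itself 45.0 kcal/mol with the median added gives 45.6 kcal/mol, 0.6 kcal/mol from the 46.2 kcal/mol at ωB97M-V/def2-TZVP: within that allowance; taken as it is, the barrier at M06-2X/def2-TZVP misses that at ωB97M-V/def2-TZVP by 1.2 kcal/mol; this step is itself among the 130 steps counted.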